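Here is the step as drawn: `[CH:5]#[N+:9][NH-:7].c1ccc([C:1](c2ncco2)=[O:6])cc1>>c1ccc([C@@:1]2(c3ncco3)[NH:7][N:9]=[CH:5][O:6]2)cc1`. Partner A is `[CH:5]#[N+:9][NH-:7]`, which bears C5, N7 and N9, and partner B is `[O:6]=[C:1](c1ccccc1)c1ncco1`, which bears C1 and O6. I start with the frontier orbitals. Partner A has the HOMO of partner A at -6.5 eV at B3LYP-D3(BJ)/def2-SVP and the LUMO of partner A at -0.7 eV at B3LYP-D3(BJ)/def2-SVP. Partner B has the HOMO of partner B at -7.2 eV at B3LYP-D3(BJ)/def2-SVP and the LUMO of partner B at -2.4 eV at B3LYP-D3(BJ)/def2-SVP. Which pairing has the narrower gap? The gap from the HOMO of partner B to the LUMO of partner A at B3LYP-D3(BJ)/def2-SVP, 6.5 eV, is larger than the gap from the HOMO of partner A to the LUMO of partner B at B3LYP-D3(BJ)/def2-SVP, 4.2 eV.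

The step drawn here, read from left to right, is a 1,3-dipolar cycloaddition of a nitrile imine to a carbonyl group.

Now I read the structures. Partner A is a chain of three atoms, C5, N9 and N7. C5 and N7 each carry a hydrogen. N9 bears the formal positive charge and N7 the formal negative one. In partner B, C1 is double-bonded to O6. C1 also carries a phenyl ring and a five-membered ring holding one oxygen and one nitrogen. Two bonds must form: C5-O6 and N7-C1. O6-C1 drops to a single bond. C5-N9 is triple in partner A and double in the product. The product holds a five-membered ring through C1, N7, N9, C5 and O6.

How long are the new bonds at the transition state? I find lengths of 1.97 Å for C5-O6 and 2.30 Å for N7-C1 at the transition state. The product end has C5-O6 at 1.36 Å at the product end of the path and N7-C1 at 1.50 Å.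

How far has each bond come? I need a definition here: by bond order is meant the Wiberg bond order in the IAO basis, by charge the IAO charge, at B3LYP-D3(BJ)/def2-SVP. C5-O6 has made 31% of its change in bond order at the transition state, and N7-C1 has made 26% of its change in bond order. The carbonyl link shows an O6-C1 bond order of 1.49. Where does this point lie on the path? This is an early transition state, and the path has a single stage.

Which partner gives electrons? Partner A has given up 0.15 e of charge at the transition state, and partner B has taken up 0.15 e of charge at the transition state.

Now I turn to energies. What follows is electronic energy at ωB97M-V/def2-TZVP on geometries from B3LYP-D3(BJ)/def2-SVP in the gas phase wherever nothing else is named, with each barrier counted from the complex of the two partners. What does it cost to bend each partner into shape? The electronic distortion energy of partner A at B3LYP-D3(BJ)/def2-SVP in the gas phase, 17.8 kcal/mol, is larger than that of partner B, 4.0 kcal/mol. Against that cost stands an electronic interaction energy of -17.0 kcal/mol between the two distorted partners at the transition state at B3LYP-D3(BJ)/def2-SVP in the gas phase.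

How high is the climb? The calculation gives a barrier in electronic energy above the complex of the two partners at ωB97M-V/def2-TZVP//B3LYP-D3(BJ)/def2-SVP in the gas phase that comes to 12.3 kcal/mol. Where does the step end? It ends at a reaction energy of -46.2 kcal/mol in electronic energy between the minima at the two ends of the path at ωB97M-V/def2-TZVP//B3LYP-D3(BJ)/def2-SVP in the gas phase.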